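`C[C@H]1[C@H](S(C)(=O)=O)[C@@H:7]2[CH:5]=[N:8][C@H:6]1[N:3]=[N:4]2`

Two bonds have to break: C7-N4 and N3-C6. No new pair of atoms gets joined. I write the step down as drawn: `C[C@H]1[C@H](S(C)(=O)=O)[C@@H:7]2[CH:5]=[N:8][C@H:6]1[N:3]=[N:4]2>>C[C@H]1[C@H](S(C)(=O)=O)[CH:7]=[CH:5][N:8]=[CH:6]1.[N:4]#[N:3]`.

As drawn, from left to right, this step is a retro-Diels-Alder loss of dinitrogen from the bicyclic adduct of an azine and an alkene.

I go through the reactant. C7 and C6 are the bridgeheads. Three bridges link them: N3 and N4, then C5 and N8, then the two carbons that carry the methyl group and the methylsulfonyl group. I follow the bonds through to the products. N4-N3 ends as the triple bond of the free dinitrogen. C7-C5 rises to a double bond. C6-N8 rises to a double bond. N8-C5 drops to a single bond. The product ring has six atoms.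

Three questions are open. How high is the saddle point between these minima? How much energy does the step release? How far do those two numbers differ from level to level?

The geometries come from B3LYP-D3(BJ)/def2-SVP: the saddle point and the minima on both sides were optimised there, and each other level is a single point on them. The setting, unless another is named: electronic energy, B3LYP-D3(BJ)/def2-SVP, the gas phase; a barrier is measured from the reactant at its lowest located minimum.

I begin with the level that made the geometries. Here the calculation gives a barrier of 6.8 kcal/mol in electronic energy above the reactant at its lowest located minimum at B3LYP-D3(BJ)/def2-SVP in the gas phase. I swap the basis set alone and get a barrier of 6.8 kcal/mol in electronic energy above the reactant at its lowest located minimum at B3LYP-D3(BJ)/6-31G(d)//B3LYP-D3(BJ)/def2-SVP in the gas phase. Now I take a new functional on that same basis set, which brings a barrier of 9.9 kcal/mol in electronic energy above the reactant at its lowest located minimum at M06-2X/6-31G(d)//B3LYP-D3(BJ)/def2-SVP in the gas phase. I keep that functional, change the basis set, and find a barrier of 9.3 kcal/mol in electronic energy above the reactant at its lowest located minimum at M06-2X/6-311+G(d,p)//B3LYP-D3(BJ)/def2-SVP in the gas phase. Two levels remain. One brings a barrier of 10.3 kcal/mol in electronic energy above the reactant at its lowest located minimum at PBE0-D3(BJ)/def2-SVP//B3LYP-D3(BJ)/def2-SVP in the gas phase. The other brings a barrier of 10.6 kcal/mol in electronic energy above the reactant at its lowest located minimum at ωB97X-D/6-311+G(d,p)//B3LYP-D3(BJ)/def2-SVP in the gas phase.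

Now the far end of the path, in the same order. I start with a -32.7 kcal/mol reaction energy in electronic energy between the separate, relaxed molecules of the two sides at B3LYP-D3(BJ)/def2-SVP in the gas phase. The swap of basis set brings a -31.5 kcal/mol reaction energy in electronic energy between the separate, relaxed molecules of the two sides at B3LYP-D3(BJ)/6-31G(d)//B3LYP-D3(BJ)/def2-SVP in the gas phase. The next functional opens with a -32.0 kcal/mol reaction energy in electronic energy between the separate, relaxed molecules of the two sides at M06-2X/6-31G(d)//B3LYP-D3(BJ)/def2-SVP in the gas phase. Its second basis set brings a -36.7 kcal/mol reaction energy in electronic energy between the separate, relaxed molecules of the two sides at M06-2X/6-311+G(d,p)//B3LYP-D3(BJ)/def2-SVP in the gas phase. Then I note a -24.4 kcal/mol reaction energy in electronic energy between the separate, relaxed molecules of the two sides at PBE0-D3(BJ)/def2-SVP//B3LYP-D3(BJ)/def2-SVP in the gas phase. I close this list with a -35.6 kcal/mol reaction energy in electronic energy between the separate, relaxed molecules of the two sides at ωB97X-D/6-311+G(d,p)//B3LYP-D3(BJ)/def2-SVP in the gas phase.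

Back to the barrier, and to the shifts against the level of the geometries. I take the change of basis set: from B3LYP-D3(BJ)/def2-SVP to B3LYP-D3(BJ)/6-31G(d)//B3LYP-D3(BJ)/def2-SVP the barrier, counted from the reactant at its lowest located minimum, moves by 0.0 kcal/mol, which counts as about the same; both barriers are in electronic energy in the gas phase. Then the next functional: with B3LYP-D3(BJ)/def2-SVP as the reference, M06-2X/6-31G(d)//B3LYP-D3(BJ)/def2-SVP gives a barrier, counted from the reactant at its lowest located minimum, that is 3.1 kcal/mol higher, in electronic energy in the gas phase. Its second basis set comes now: with B3LYP-D3(BJ)/def2-SVP as the reference, M06-2X/6-311+G(d,p)//B3LYP-D3(BJ)/def2-SVP gives a barrier, counted from the reactant at its lowest located minimum, that is 2.5 kcal/mol higher, in electronic energy in the gas phase. I go on: with B3LYP-D3(BJ)/def2-SVP as the reference, PBE0-D3(BJ)/def2-SVP//B3LYP-D3(BJ)/def2-SVP gives a barrier, counted from the reactant at its lowest located minimum, that is 3.5 kcal/mol higher, in electronic energy in the gas phase. I finish the row: with B3LYP-D3(BJ)/def2-SVP as the reference, ωB97X-D/6-311+G(d,p)//B3LYP-D3(BJ)/def2-SVP gives a barrier, counted from the reactant at its lowest located minimum, that is 3.8 kcal/mol higher, in electronic energy in the gas phase.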